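How high is the barrier for `C/C(N)=[C:9](N)/[C:4]([OH:6])=[CH:7]\C>>[H]/[O+:6]=[C-:4]\[CH:7](C)/[C:9](N)=C(/C)N`, and what does the transition state of this step look like?

The forecaster thought that a carbon group should be shifting here from one alkene carbon to its neighbour. It reasoned that the group attached through C9 should leave C4 and move over to C7.

Let us first read what the drawing itself holds. In the reactant, C4 bears the hydroxyl oxygen O6, is double-bonded to C7 and is singly bonded to C9. C7 carries one hydrogen and a methyl group. C9 carries an amino group and is double-bonded to a carbon that bears a second amino group and a methyl group. In the product, C9 is bonded to C7, and C4 has only O6 and C7 as neighbours. C4 is drawn with a negative formal charge, and O6 is drawn with a positive one. So C9-C7 forms and C4-C9 breaks in the same step. As drawn, C4-O6 rises to a double bond and C4-C7 drops to a single bond.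

Now back to the reasoning. The forecaster pictured C9 bridging the C4-C7 bond in a three-membered arrangement on its way across. It argued that the reverse step, a group shifting onto a carbene carbon, should be easy and strongly downhill. The forecaster concluded that the step as written should be strongly uphill. It expected the barrier to be that climb plus an extra hump. It thought that the oxygen lone pairs should stabilise the emerging carbene, and it expected the two amino groups to make the bridged geometry cheaper. The forecaster judged that trading a carbon-carbon pi bond for a stabilised carbene should still be costly.

The forecaster reasoned that so uphill a step should have a late transition state. It expected C4-C9 to be largely broken at that point. It also expected C9-C7 to be still longer than the breaking bond, with C9 leaning toward C7.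

Now we can turn to the calculation, beginning with its energies. Unless something else is named, an energy here is an electronic energy at ωB97M-V/def2-TZVP on geometries from B3LYP-D3(BJ)/def2-SVP in the gas phase, and a barrier is counted from the minimum at the reactant end of the path. The step as a whole comes with a reaction energy in electronic energy between the minima at the two ends of the path at ωB97M-V/def2-TZVP//B3LYP-D3(BJ)/def2-SVP in the gas phase that comes to 48.4 kcal/mol. Next comes the climb itself. In the calculation, keeping the structures of the saddle point and of the minima on both sides as B3LYP-D3(BJ)/def2-SVP gave them, the barrier in electronic energy above the minimum at the reactant end of the path in the gas phase is 64.5 kcal/mol at B3LYP-D3(BJ)/def2-SVP, 66.9 kcal/mol at M06-2X/def2-TZVP and 66.0 kcal/mol at ωB97M-V/def2-TZVP. The blind forecast of 62.0 kcal/mol for the barrier in electronic energy above the minimum at the reactant end of the path at ωB97M-V/def2-TZVP//B3LYP-D3(BJ)/def2-SVP in the gas phase was 4.0 kcal/mol too low.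

Let us take the geometry one bond at a time. The new bond has a C9-C7 distance of 1.88 Å at the transition state, set beside a C9-C7 distance of 1.54 Å at the product end of the path. The blind forecast of 2.05 Å for C9-C7 at the transition state was 0.17 Å too long. The breaking bond has a C4-C9 distance of 1.48 Å at the reactant end of the path, and then a C4-C9 distance of 1.59 Å at the transition state. The forecast of 1.95 Å for C4-C9 was 0.36 Å too long.

For the character of the saddle point we need one definition: by bond order is meant the Wiberg bond order in the IAO basis, by charge the IAO charge, at B3LYP-D3(BJ)/def2-SVP. The two bonds that form and break show a C9-C7 bond order of 0.48 at the transition state and a C4-C9 bond order of 0.79. The two remaining bonds show a C4-O6 bond order of 1.04 and a C4-C7 bond order of 1.32. The computed charges place C4 with a charge of 0.18 e at the reactant end of the path and C4 with a charge of -0.08 e at the transition state. On the neighbouring carbon they place C7 with a charge of -0.25 e at the reactant end of the path and C7 with a charge of -0.05 e at the transition state.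

How far has each bond come? C9-C7 has made 52% of its change in bond order, and C4-C9 has made 28% of its change in bond order. The two forming and breaking bonds have made 40% of their change in bond order on average. C9-C7 is further along than C4-C9 at the transition state. The path runs in two stages through a single transition state, with no minimum between them. As for the position of the saddle point along this path, the blind forecast that the transition state would be late does not hold: the saddle point is early.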